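The forecaster thought first of a five-membered ring closing in one go. One molecule offers a three-atom chain with formal charges on its two nitrogens, the other offers a carbon-carbon double bond next to an aldehyde. To fix the names: partner A is `C[N-:6][N+:5]#[C:2]C(F)(F)F`, which bears C2, N5 and N6, and partner B is `C/[CH:8]=[CH:1]/C=O`, which bears C1 and C8. As drawn, C2 carries the trifluoromethyl group and N6 a methyl group; C1 carries the aldehyde and C8 a methyl group. C2-C1 forms and N6-C8 forms, and the product `C[C@H]1[C@H](C=O)C(C(F)(F)F)=NN1C` holds the ring.

What did the forecaster make of the two ends? The forecaster reasoned that the carbon end of the three-atom chain would act as the nucleophile despite its trifluoromethyl group. It reasoned, mistakenly, that the aldehyde should make C1 electrophilic (the electrophilic end of this alkene is the β carbon, C8), and concluded from that premise that the bond to C2 should be the shorter of the two at the saddle point. The forecaster argued that the methyl group on C8 would donate electrons and would get in the way of the methyl group on N6, so that the nitrogen-carbon contact should be the longer one.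

What of the height of the climb? The forecaster judged that the three-atom partner would need little bending and that the carbonyl group should help the alkene. It thought that the methyl group on C8, the trifluoromethyl group and the s-cis form of the enal would each add some cost. An intermediate barrier was expected from these considerations. As to where the saddle point lies, the forecaster argued that both new bonds would still be long and that making two single bonds and a ring should release much energy, and it expected an early transition state.

Now the calculation. What must be known before anything else is whether the stationary point is a proper saddle point, and its vibrations include a single imaginary frequency of 280i cm-1. The reacting atoms form a ring of five atoms there, with the enal s-cis. How long is the carbon-carbon contact? The optimised structure has C2-C1 at 2.42 Å at the transition state. The forecast of 2.20 Å for C2-C1 came out 0.22 Å too short. And the contact at the nitrogen end? There the geometry shows N6-C8 at 2.29 Å. For this second distance, the forecast of 2.50 Å for N6-C8 came out 0.21 Å too long. For scale, the path ends with C2-C1 at 1.52 Å at the product end of the path and N6-C8 at 1.48 Å.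

Distances alone do not tell how much bonding exists, and a definition is needed before that can be asked: charges are IAO charges and bond orders are Wiberg bond orders in the IAO basis, at B3LYP-D3(BJ)/def2-SVP. By that yardstick the saddle point carries a bond order of 0.20 for C2-C1 at the transition state and a bond order of 0.25 for N6-C8. Among the bonds already present, the analysis assigns a bond order of 2.03 for C2-N5, a bond order of 1.57 for C1-C8 and a bond order of 1.51 for N6-N5. How much of the whole change is that? On average the two forming bonds stand at 22% of their change in bond order. On the position of the saddle point, the blind forecast that the transition state would be early holds: the saddle point is early. Does the path pause anywhere? Along the path the bonds change in one stage. How much charge has passed between the molecules? Partner A has given up 0.06 e of charge at the transition state.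

Energies need a convention before they mean anything: barriers are counted from the complex of the two partners; unless something else is named they are given in electronic energy, in the gas phase, at ωB97M-V/def2-TZVP//B3LYP-D3(BJ)/def2-SVP. What does it cost to bring each molecule into its saddle-point shape? The electronic distortion energy of partner A at B3LYP-D3(BJ)/def2-SVP in the gas phase, 11.0 kcal/mol, is larger than that of partner B, 4.4 kcal/mol. What is gained back on contact, and where does that leave the saddle point against the separated molecules? The 11.0 kcal/mol of electronic energy to distort partner A, the 4.4 kcal/mol of electronic energy to distort partner B and the electronic interaction energy of -15.9 kcal/mol between them add up to the barrier of -0.5 kcal/mol in electronic energy above the separated molecules at B3LYP-D3(BJ)/def2-SVP in the gas phase. The other end of the path is reached with a -65.3 kcal/mol reaction energy in electronic energy between the minima at the two ends of the path at ωB97M-V/def2-TZVP//B3LYP-D3(BJ)/def2-SVP in the gas phase. The remaining question is the climb from the complex, for which the computation yields a 9.2 kcal/mol barrier in electronic energy above the complex of the two partners at ωB97M-V/def2-TZVP//B3LYP-D3(BJ)/def2-SVP in the gas phase. The blind forecast of 12.0 kcal/mol for the barrier in electronic energy above the complex of the two partners at ωB97M-V/def2-TZVP//B3LYP-D3(BJ)/def2-SVP in the gas phase came out 2.8 kcal/mol too high.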